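The forecaster could see the structures, the bonds that change, the level, the medium and what was asked; it could not see any number of the calculation. Everything it had lay in the drawing, which is therefore the place to start. The step is drawn as `Br[C:9]([CH:6]=[CH2:4])=[CH2:8].C/[N:2]=[CH:1]/c1cccnc1>>C[N:2]1[CH2:8][C:9](Br)=[CH:6][CH2:4][C@@H:1]1c1cccnc1`. As drawn, from left to right, this step is a hetero-Diels-Alder reaction of a diene with a heterodienophile. Partner A is `[CH2:4]=[CH:6][C:9](=[CH2:8])Br`, which bears C4, C6, C8 and C9, and partner B is `C/[N:2]=[CH:1]/c1cccnc1`, which bears C1 and N2.

Partner A carries its bromine on C9. C9 is doubly bonded to C8 and singly bonded to C6, and C6 is doubly bonded to C4, which makes C8 and C4 the two methylene ends of the chain. Partner B has a methyl group on N2 and a pyridyl ring on C1, and these two atoms share the double bond C1-N2. Two bonds form, C4-C1 and C8-N2, and they close a six-membered ring of N2, C8, C9, C6, C4 and C1. C4-C6, C9-C8 and C1-N2 each drop to a single bond, while C6-C9 rises to a double bond. In the product the bromine stays on C9 and the pyridyl ring stays on C1.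

From these structures the forecaster reasoned that neither partner was strongly polarized. It judged partner B neutral and unactivated, and it expected a barrier in the ordinary range for such neutral partners. The forecaster thought the pyridyl ring mildly electron-withdrawing, and it reasoned that C1 should be the more electrophilic carbon of partner B. It pictured the bromine on C9 as directing what it took for the more nucleophilic end, C4, toward C1; this was probably a mistake, since in the usual picture the more nucleophilic end is C8. The forecaster expected C4-C1 to be the more advanced of the two new bonds. It expected C8-N2 to lag because N2 should be the less willing acceptor. It argued that the new bond at N2 would be intrinsically shorter in the product, so that its distance at the transition state should appear relatively longer. The forecaster guessed a distance for each new bond at the transition state, with C4-C1 the shorter of the two. It concluded that both bonds would still be stretched and partner A only partly bent. The transition state should then be neither early nor late but central.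

Now to the calculation. The setting, unless another is named: electronic energy, M06-2X/def2-TZVP//B3LYP-D3(BJ)/def2-SVP, the gas phase, with a barrier measured from the separated molecules. The frontier orbitals of the two separate partners make a first stop. Partner A has the HOMO of partner A at -6.8 eV at B3LYP-D3(BJ)/def2-SVP and the LUMO of partner A at -1.3 eV at B3LYP-D3(BJ)/def2-SVP. Partner B has the HOMO of partner B at -7.0 eV at B3LYP-D3(BJ)/def2-SVP and the LUMO of partner B at -1.6 eV at B3LYP-D3(BJ)/def2-SVP. The gap from the HOMO of partner B to the LUMO of partner A at B3LYP-D3(BJ)/def2-SVP, 5.7 eV, is larger than the gap from the HOMO of partner A to the LUMO of partner B at B3LYP-D3(BJ)/def2-SVP, 5.1 eV.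

The climb to the transition state comes out as a barrier of 20.5 kcal/mol in electronic energy above the separated molecules at M06-2X/def2-TZVP//B3LYP-D3(BJ)/def2-SVP in the gas phase. The blind forecast of 28.0 kcal/mol for the barrier in electronic energy above the separated molecules at M06-2X/def2-TZVP//B3LYP-D3(BJ)/def2-SVP in the gas phase was 7.5 kcal/mol too high. For the step as a whole, the calculation has a -31.5 kcal/mol reaction energy in electronic energy between the separate, relaxed molecules of the two sides at M06-2X/def2-TZVP//B3LYP-D3(BJ)/def2-SVP in the gas phase. The path runs in one stage.

The geometry of the saddle point comes next. The optimised structure has a C4-C1 distance of 2.76 Å at the transition state. The forecast of 2.15 Å for C4-C1 was 0.61 Å too short. The other new bond comes in at a C8-N2 distance of 1.84 Å. The forecast of 2.35 Å for C8-N2 was 0.51 Å too long. The same two bonds finish at a C4-C1 distance of 1.54 Å at the product end of the path and a C8-N2 distance of 1.46 Å.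

Distances alone leave open how far each bond has changed, and for that question a further convention is needed: the bond orders are of Wiberg's kind, in the IAO basis and the charges are IAO charges, at B3LYP-D3(BJ)/def2-SVP. The bond order of C4-C1 at the transition state, 0.16, is smaller than that of C8-N2, 0.55. C4-C1 has covered 16% of the way to its product bond order at the transition state, and C8-N2 has covered 54% of the way to its product bond order. Along the path C8-N2 changes before C4-C1. The forecast that C4-C1 would be the more advanced of the two new bonds does not hold. Within the chain of partner A the structure has a C6-C9 bond order of 1.29 at the transition state, a C4-C6 bond order of 1.66 and a C9-C8 bond order of 1.35. Partner B keeps a C1-N2 bond order of 1.53. Between the partners, partner B has given up 0.06 e of charge at the transition state. On average the two forming bonds stand at 36% of their change in bond order at the transition state. The blind forecast that the transition state would be central does not hold: this is an early transition state.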